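Here is my step, `COC(=O)[C:3]1=[C:7](C(F)(F)F)[C@H:5]2[CH:8]=[CH:11][C@@H:2]1[CH2:4][CH2:6]2>>COC(=O)[c:3]1[c:7](C(F)(F)F)[cH:5][cH:8][cH:11][cH:2]1.[CH2:4]=[CH2:6]`: at what point of its path does the saddle point lie, and where does that stand among steps of its kind?

Start with the bonds that have to be made and broken. Two bonds break, C5-C6 and C2-C4, and no bond forms between atoms that were unconnected. Everything else that changes is a change of order among atoms already joined.

The step drawn here, read from left to right, is a retro-Diels-Alder loss of an alkene from a bicyclooctadiene to an arene.

Now take the reactant atom by atom. It has two bridgehead carbons, C5 and C2, each carrying one hydrogen, and three bridges of two carbons each join them. One bridge is C7 and C3, joined by a double bond. Another is C8 and C11, also joined by a double bond, with one hydrogen on each carbon; C8 is attached to C5 and C11 to C2. The third is C6 and C4, two methylene carbons joined by a single bond, with C6 attached to C5 and C4 attached to C2.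

The substituents all stand on the C7-C3 bridge. C3 bears the methyl ester group and is bonded to the bridgehead C2. C7 bears the trifluoromethyl group and is bonded to the bridgehead C5. Neither group sits on a carbon of a breaking bond, but each sits right next to one.

Read across to the products. Once C5-C6 and C2-C4 are gone, the two methylene carbons leave as ethene, and C4-C6 rises to a double bond. The six carbons C3, C7, C5, C8, C11 and C2 stay in one six-membered ring, and that ring is the arene of the product. C5-C7, C5-C8, C3-C2 and C2-C11, single as drawn in the reactant, gain double-bond character. C7-C3 and C11-C8, double as drawn in the reactant, become ring bonds of the arene alongside those four. The ester group on C3 and the trifluoromethyl group on C7 stay where they are, on adjacent ring carbons.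

Counted from the minimum at the reactant end of the path, the energies are electronic, at B3LYP-D3(BJ)/def2-SVP in the gas phase; how far a bond has come is measured by the share made of its change in Wiberg bond order from end to end of the path. 28.5 kcal/mol is the barrier, -4.3 kcal/mol the reaction energy. At the saddle point C5-C6 measures 2.12 Å (bond order 0.46) and C2-C4 measures 2.07 Å (bond order 0.48). There the two breaking bonds have come 51% of their way on the mean; in its class, 43 steps computed alike, the median is 50% and eight of ten lie between 49% and 50%: this step lies at the upper edge of that span, within a point of its end. Cut in two at their median reaction energy, -10.3 kcal/mol, these steps stand so: the more downhill half has its saddle points at a median of 49%, the other half at 50%: within a point of each other: in this class the two halves do not part; this step is of the less downhill half. Taken class by class, 87 classes computed alike: the classes' saddle points lie at a median of 27% in the third with the most downhill median reaction energies (-107.9 kcal/mol to -31.5 kcal/mol), 39% in the middle third, 51% in the third at the uphill end (-9.5 kcal/mol to +39.7 kcal/mol); this step's class, at -10.3 kcal/mol, belongs to the middle third; for related steps textbooks know this direction, the more downhill the earlier the saddle point, as the Hammond postulate. A next step of this step's class has one point to allow for around the class's median: eight of ten or more of its steps keep within that.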